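Start with the groups at the reacting atoms in `C[C:1]#[N+:5][CH2-:7].c1cncc([C:9]#[CH:2])c1>>C[C:1]1=[N:5][CH2:7][C:9](c2cccnc2)=[CH:2]1`. The step drawn here, read from left to right, is a 1,3-dipolar cycloaddition of a nitrile ylide to an alkyne. What sits along the ylide? C1 carries a methyl group and is triple-bonded to N5, which bears the formal positive charge; N5 is joined to C7, a methylene carbon with the formal negative charge. And the alkyne? Its triple bond runs between C2, a terminal carbon with one hydrogen, and C9, which carries a pyridine ring, joined through a carbon that has one ring carbon between it and the ring nitrogen. Which bonds are new? Two bonds form, C1-C2 and C7-C9, and they close a five-membered ring of C1, N5, C7, C9 and C2. In this ring, C2-C9 is drawn as a double bond, and the link between C1 and N5 is drawn as a double bond too. The new ring bears the methyl group at C1, the pyridine ring at C9 and a hydrogen at C2, with C7 as its methylene member. On geometries from B3LYP-D3(BJ)/def2-SVP throughout: electronic energies in the gas phase, with barriers from the separated molecules. Between B3LYP-D3(BJ)/def2-SVP and B3LYP-D3(BJ)/def2-TZVP this step's barrier moves by +1.8 kcal/mol: from 3.7 kcal/mol to 5.5 kcal/mol. In its class the 415 steps computed alike have a median move of +1.6 kcal/mol; eight of ten of those steps lie between +1.3 kcal/mol and +2.2 kcal/mol: this step lies inside that span. With the median of the class added, the barrier at B3LYP-D3(BJ)/def2-SVP met the one at B3LYP-D3(BJ)/def2-TZVP within 0.6 kcal/mol in eight of ten or more of the counted steps; the same sum and allowance serve for a next step computed alike. If nothing is added, this step's barrier at B3LYP-D3(BJ)/def2-SVP is 1.8 kcal/mol off the one at B3LYP-D3(BJ)/def2-TZVP; with the median added the sum reads 5.3 kcal/mol and misses by 0.2 kcal/mol: within the allowance. The 415 steps counted include this step.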